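The reactant `[H]/N=[CH:9]/[CH2:4]/[N:5]=[CH:6]\C` carries two imine groups joined through one methylene carbon. C4 is that methylene; on one side it is bonded to C9, the carbon of the terminal imine whose nitrogen bears a hydrogen, and on the other side to N5. N5 is doubly bonded to C6, and C6 bears a methyl group.

What has to happen can be read from the product `[H]/N=[CH:9]/[N+:5](=[CH:6]/C)[CH2-:4]`. The bond C9-N5 forms and the bond C4-C9 breaks. The imine carbon thus moves from the methylene carbon to the neighbouring nitrogen. As drawn, N5 ends with a positive formal charge and three carbon neighbours, while C4 stays on N5 as a methylene end with a negative formal charge.

How would such a shift be expected to run? The forecaster pictured the lone pair on N5 attacking C9, with the electron pair of the old bond staying on C4. The forecaster reasoned that the new bond should therefore be developed before the old one is severed. It thought that no intermediate was plausible, so the bonds should change in a single continuous passage over one saddle point. The forecaster judged the charge-separated product to be much less stable than the neutral reactant, and it reasoned that the saddle point should therefore look like the product. For the height of the climb, the forecaster argued that the bridged geometry, the cleavage of a carbon-carbon bond and the high-lying product should all add to the cost.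

Now the path itself, and two conventions are needed for it. For the energies, what follows is electronic energy at B3LYP-D3(BJ)/def2-SVP in the gas phase wherever nothing else is named, with each barrier counted from the minimum at the reactant end of the path. For the bonds, by bond order is meant the Wiberg bond order in the IAO basis, by charge the IAO charge.

Where do C9 and N5 stand at the start of the stretch, and what has been paid there? The calculation finds that at 1% of the stretch of the path in which the bonds change the electronic energy at B3LYP-D3(BJ)/def2-SVP in the gas phase is 17.2 kcal/mol above the minimum at the reactant end of the path, with C9-N5 at 2.09 Å (bond order 0.07), C4-C9 at 1.53 Å (0.96).

The next thing to look at is the middle of the stretch, where both bonds to C9 can be set side by side. There, at 50% of that stretch the energy is 56.4 kcal/mol, with C9-N5 at 1.58 Å (bond order 0.62), C4-C9 at 1.66 Å (0.74).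

Which of the two bonds moves first? As to the sequence, the blind forecast that C9-N5 would change before C4-C9 along the path holds: along the path C9-N5 changes before C4-C9.

Is there any pause between the two changes? The forecast that the path would run in one stage holds: along the path the bonds change in one stage.

Where on this stretch does the top of the path lie? In the calculation the transition state comes at 60% of the stretch of the path in which the bonds change. On its position, the blind forecast that the transition state would be late holds: judged by how far the bond changes have come, the transition state is late.

How high is the top? The path passes over a 58.9 kcal/mol barrier in electronic energy above the minimum at the reactant end of the path at B3LYP-D3(BJ)/def2-SVP in the gas phase. A single-point energy on the same geometries yields a 63.8 kcal/mol barrier in electronic energy above the minimum at the reactant end of the path at ωB97M-V/def2-TZVP//B3LYP-D3(BJ)/def2-SVP in the gas phase. For the height, the blind forecast of 58.0 kcal/mol for the barrier in electronic energy above the minimum at the reactant end of the path at B3LYP-D3(BJ)/def2-SVP in the gas phase was 0.9 kcal/mol too low, which counts as a hit.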